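Start with the drawing and the groups on the reacting atoms: `Clc1ccc([C@@H:3]2[CH:9]=[CH:2][CH2:1][N:8]=[N:6]2)cc1>>Clc1ccc(/[CH:3]=[CH:9]\[CH:2]=[CH2:1])cc1.[N:8]#[N:6]`. As drawn, from left to right, this step is a retro-Diels-Alder loss of dinitrogen from a 3,6-dihydropyridazine to a diene.

What sits on the two carbons that hold the nitrogens? C3 carries one hydrogen and a chlorophenyl group, with the chlorine para to C3, and it is a stereocentre as drawn; C1 is a methylene carbon. And their neighbours? C3 is bonded to N6 and to the alkene carbon C9, while C1 is bonded to N8 and to the alkene carbon C2. The reactant is a six-membered ring with double bonds at C9-C2 and N8-N6. Which bonds break? You have two: C3-N6 and C1-N8. N8-N6 rises to a triple bond, and this pair of atoms leaves as dinitrogen, the second product. What becomes of the four carbons? They form an open chain in which C3-C9 rises to a double bond, C2-C1 rises to a double bond and C9-C2 drops to a single bond. As drawn, the chlorophenyl group and C2 stand cis across C3-C9.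

A barrier is counted from the reactant at its lowest located minimum; one level serves throughout, B3LYP-D3(BJ)/def2-SVP, and the energies are electronic; every structure stays as optimised in the gas phase; a solvent model changes the energy alone. In the gas phase this step's barrier is 8.6 kcal/mol; in a conductor-like polarizable continuum model of toluene it is 9.8 kcal/mol; the shift with the change of medium is +1.2 kcal/mol. With 345 steps of this class counted, a median shift of +1.0 kcal/mol is found, and a span of +0.5 kcal/mol to +1.2 kcal/mol for eight of ten; this step belongs to those counted and lies at the upper edge of that span. As for a further step of this class, the barrier in the conductor-like model of toluene is estimated as the one in the gas phase plus 1.0 kcal/mol; that estimate has a margin of 0.5 kcal/mol, the span's greatest distance from the median; no error of a continuum model is in that margin, only the spread of the shift. With this step's own numbers the rule reads 8.6 kcal/mol plus 1.0 kcal/mol, or 9.6 kcal/mol; in the conductor-like model of toluene the calculation finds 9.8 kcal/mol; the two lie 0.2 kcal/mol apart, inside the margin; the barrier in the gas phase, left as it is, lies 1.2 kcal/mol from the value computed in the conductor-like model of toluene.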